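Let us put on the board what the forecaster could see, and what not. It had the two drawn structures, `CCCNC(C)=O` going to `C[C@@]1(O)CCCN1`, the bonds that change, and the question; it had no number from any calculation. With labels the step is `C[C:9](NCC[CH3:5])=[O:1]>>C[C@:9]1([OH:1])NCC[CH2:5]1`. We can read it straight off the drawing. The end carbon of the propyl chain, C5, gives up H5. That hydrogen goes to the carbonyl oxygen O1, and C5 is joined to the carbonyl carbon C9. A five-membered ring closes in the product, with a hydroxyl group and a methyl group on C9. The reacting atoms C5, H5, O1 and C9 form a ring of four atoms at the saddle point.

From these structures the forecaster reasoned toward a costly step. It argued that the hydrogen leaves an alkyl carbon with nothing next to it that could steady a partial charge, so the bond should be reluctant to stretch. The forecaster thought that the nitrogen lone pair makes the amide carbon a poor target for attack. It reasoned that the four-centre array would force the hydrogen along a bent route. The forecaster judged the balance of bonds traded to be about even or somewhat unfavourable, and it concluded that the transition state would lie on the product side. The forecaster pictured the new carbon-carbon contact already drawn in close there, and it pictured the bond from carbon to hydrogen as distinctly stretched.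

Now we turn to the optimised saddle point, and we begin with geometry. For the ring-closing contact the calculation finds a C5-C9 distance of 2.54 Å at the transition state, against a C5-C9 distance of 1.55 Å at the product end of the path. The blind forecast of 2.05 Å for C5-C9 at the transition state was 0.49 Å too short. Next we ask about the bond that lets the hydrogen go. It starts from a C5-H5 distance of 1.10 Å at the reactant end of the path, and the saddle point has a C5-H5 distance of 1.73 Å at the transition state. On that length, the forecast of 1.45 Å for C5-H5 was 0.28 Å too short. The hydrogen's new partner is already near, with an O1-H5 distance of 1.06 Å. The motion across the top carries a single imaginary frequency of 1410i cm-1, and of the stretching of the three forming and breaking bonds in the imaginary mode, C5-H5 makes up 68%.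

How far has each bond come? A word on conventions before we answer: charges are IAO charges and bond orders are Wiberg bond orders in the IAO basis, at B3LYP-D3(BJ)/def2-SVP. In these terms C5-H5 stands at 77% of its change in bond order at the transition state, while C5-C9 stands at 21% of its change in bond order. For the hydrogen's new bond, O1-H5 stands at 66% of its change in bond order. Across all of them, on average the three forming and breaking bonds stand at 55% of their change in bond order. Where that puts the saddle point on the path: the blind forecast that the transition state would be late does not hold: the transition state is central.

The charges tell us what C5 looks like while its hydrogen is away. We find a charge of -0.38 e on C5 at the reactant end of the path and a charge of -0.63 e on C5 at the transition state. The hydrogen itself shows a charge of 0.14 e on H5 at the reactant end of the path and a charge of 0.33 e on H5 at the transition state.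

That leaves the height of the climb, and here we need a convention for energies: unless something else is named, an energy here is an electronic energy at ωB97M-V/def2-TZVP on geometries from B3LYP-D3(BJ)/def2-SVP in the gas phase, and a barrier is counted from the minimum at the reactant end of the path. The two ends of the path are separated by a 12.7 kcal/mol reaction energy in electronic energy between the minima at the two ends of the path at ωB97M-V/def2-TZVP//B3LYP-D3(BJ)/def2-SVP in the gas phase. For the climb itself the computed path has a barrier in electronic energy above the minimum at the reactant end of the path at ωB97M-V/def2-TZVP//B3LYP-D3(BJ)/def2-SVP in the gas phase that comes to 83.0 kcal/mol. Set against this number, the blind forecast of 78.0 kcal/mol for the barrier in electronic energy above the minimum at the reactant end of the path at ωB97M-V/def2-TZVP//B3LYP-D3(BJ)/def2-SVP in the gas phase was 5.0 kcal/mol too low.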